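`C[Si](C)(C)[C:5]1=[C:9](C(F)(F)F)[N:1](C)[C:7](=[O:2])[C:6]1=O`

Two bonds have to break and none has to be made between atoms that start apart; the two to watch are N1-C7 and C7-C6 in this drawing: `C[Si](C)(C)[C:5]1=[C:9](C(F)(F)F)[N:1](C)[C:7](=[O:2])[C:6]1=O>>C[Si](C)(C)[C:5](=[C:6]=O)/[C:9](C(F)(F)F)=[N:1]/C.[C-:7]#[O+:2]`. The step drawn here, read from left to right, is a loss of carbon monoxide from a pyrrole-2,3-dione to an imidoylketene.

On the left stands one molecule, a five-membered ring of one nitrogen and four carbons. N1 carries a methyl group and is bonded to both C7 and C9. C7 is a carbonyl carbon bearing O2, and its neighbour C6 is a second carbonyl carbon. C6 is joined to C5, and C5 is double-bonded to C9. C5 carries the trimethylsilyl group, and C9 carries the trifluoromethyl group.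

On the right stand two molecules. One is carbon monoxide, `[C-:7]#[O+:2]`, made up of C7 and O2, with a formal negative charge on C7 and a formal positive charge on O2. The link C7-O2, double in the ring, is triple here. The other is the open-chain imidoylketene `C/[N:1]=[C:9](/[C:5](=[C:6]=O)[Si](C)(C)C)C(F)(F)F`. Cutting N1-C7 and C7-C6 takes C7 out of the ring, and N1 and C6 become the two ends of a chain. At one end, N1-C9 rises to a double bond, which makes an imine. At the other end, C6-C5 rises to a double bond, and C6 is also double-bonded to its oxygen, which makes the ketene. Between these two ends, C5-C9 drops to a single bond.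

All energies are electronic energies in the gas phase; the two levels differ in how the energy is computed, not in the structures: the geometries are those of B3LYP-D3(BJ)/def2-SVP; a reaction energy is the difference between the separate, relaxed molecules of the two sides. At B3LYP-D3(BJ)/def2-SVP this step's reaction energy is 31.9 kcal/mol; at B3LYP-D3(BJ)/def2-TZVP it is 21.5 kcal/mol; the shift is -10.4 kcal/mol. Within the class, over 226 counted steps, the same change of level shifts the reaction energy by -9.1 kcal/mol in the median, by -9.6 kcal/mol to -8.5 kcal/mol in eight of ten; this step, one of those counted, lies under that span. On a further step of the class, the class's rule gives that step's reaction energy at B3LYP-D3(BJ)/def2-TZVP as the one at B3LYP-D3(BJ)/def2-SVP less 9.1 kcal/mol, with a margin of 0.6 kcal/mol (how far that span reaches from its median); what the margin covers is the shift's spread among the counted steps, not the error of either level. Applied to this step, the rule turns 31.9 kcal/mol into 22.8 kcal/mol (less 9.1 kcal/mol), against 21.5 kcal/mol at B3LYP-D3(BJ)/def2-TZVP, a gap of 1.3 kcal/mol, outside the margin.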